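The question is how high the barrier of the step `[CH2:2]=[S+:7][O-:5].O=C(c1ccco1)[CH:3]=[CH2:6]>>O=C(c1ccco1)[C@@H:3]1[CH2:2][S:7][O:5][CH2:6]1` lies, and how its quoted number varies with the level of theory.

On the first partner, C2 is a methylene carbon double-bonded to S7. S7 bears a positive formal charge and O5, bonded to it, a negative one. On the second partner, C3 carries a carbonyl group that leads on to a furan ring, and C6 is the terminal methylene of the C3-C6 double bond. Comparing the two sides of the arrow, C2-C3 forms and O5-C6 forms. C2-S7 drops to a single bond, and C3-C6 drops to a single bond. The product `O=C(c1ccco1)[C@H:3]1[CH2:6][O:5][S:7][CH2:2]1` holds a ring of five atoms, running C3, C2, S7, O5, C6.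

As drawn, from left to right, this step is a 1,3-dipolar cycloaddition of a sulfine (a thiocarbonyl oxide) to an alkene.

The transition state on this path is exo, with the carbonyl group on C3 s-cis to the C3-C6 double bond.

The forecaster reasoned that the sulfine would be a reactive dipole and the alkene an activated partner. It expected a barrier lower than that of an unactivated alkene. It argued that the disruption of two pi bonds would keep that barrier from being negligible. The forecaster expected the step to release energy, with two strong new bonds replacing a carbon-sulfur pi bond and a carbon-carbon pi bond. It judged that a weak sulfur-oxygen link in the new ring would temper that gain.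

The barrier is the first quantity to pin down. The level is ωB97M-V/def2-TZVP//B3LYP-D3(BJ)/def2-SVP in the gas phase and the energies are given in electronic energy, unless something else is named; a barrier is counted from the separated molecules. The calculation arrives at a 17.0 kcal/mol barrier in electronic energy above the separated molecules at ωB97M-V/def2-TZVP//B3LYP-D3(BJ)/def2-SVP in the gas phase. The blind forecast of 13.0 kcal/mol for the barrier in electronic energy above the separated molecules at ωB97M-V/def2-TZVP//B3LYP-D3(BJ)/def2-SVP in the gas phase lies 4.0 kcal/mol under the calculated value.

Keeping the geometries, one can change only the way the energy is evaluated. Side by side, the barrier in electronic energy above the separated molecules in the gas phase, always with the saddle point and the minima on both sides as optimised at B3LYP-D3(BJ)/def2-SVP, comes to 6.3 kcal/mol at B3LYP-D3(BJ)/def2-SVP, 13.9 kcal/mol at B3LYP/6-31G(d), 10.4 kcal/mol at M06-2X/6-311+G(d,p), 16.2 kcal/mol at M06-2X/def2-TZVP and 17.0 kcal/mol at ωB97M-V/def2-TZVP. Each of these can also be set against the level on which the geometries were optimised. Counted in that way, in electronic energy in the gas phase, the change from B3LYP-D3(BJ)/def2-SVP to B3LYP/6-31G(d)//B3LYP-D3(BJ)/def2-SVP raises the barrier, counted from the separated molecules, by 7.6 kcal/mol. Next, in electronic energy in the gas phase, the change from B3LYP-D3(BJ)/def2-SVP to M06-2X/6-311+G(d,p)//B3LYP-D3(BJ)/def2-SVP raises the barrier, counted from the separated molecules, by 4.1 kcal/mol. Then, in electronic energy in the gas phase, the change from B3LYP-D3(BJ)/def2-SVP to M06-2X/def2-TZVP//B3LYP-D3(BJ)/def2-SVP raises the barrier, counted from the separated molecules, by 9.9 kcal/mol.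

Where does the step lead? The path shows a reaction energy of -33.4 kcal/mol in electronic energy between the minima at the two ends of the path at B3LYP-D3(BJ)/def2-SVP in the gas phase. It also shows a reaction energy of -29.1 kcal/mol in electronic energy between the minima at the two ends of the path at ωB97M-V/def2-TZVP//B3LYP-D3(BJ)/def2-SVP in the gas phase. The step has a reaction energy of -35.1 kcal/mol in electronic energy between the separate, relaxed molecules of the two sides at ωB97M-V/def2-TZVP//B3LYP-D3(BJ)/def2-SVP in the gas phase. The blind forecast of -31.0 kcal/mol for the reaction energy in electronic energy between the separate, relaxed molecules of the two sides at ωB97M-V/def2-TZVP//B3LYP-D3(BJ)/def2-SVP in the gas phase lies 4.1 kcal/mol over the calculated value.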